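The forecaster could see the two structures, the bonds that change, the level and the medium. It could see no number of the calculation. It had no energy, no length and no bond order to lean on. So I start where it started, with the drawing.

Here is the step as drawn: `C[C:7](=[O:1])[C:10](C1OCCO1)=[C:2]=[O:5].C[C:6]#[CH:4]>>C[c:7]1[o:1][cH:4][c:6](C)[c:2](=[O:5])[c:10]1C1OCCO1`.

As drawn, from left to right, this step is a [4+2] cycloaddition of an alpha-oxoketene with an alkyne to a 4H-pyran-4-one.

Partner A is `C[C:7](=[O:1])[C:10](=[C:2]=[O:5])C1OCCO1`, which bears O1, C2, O5, C7 and C10, and partner B is `[CH:4]#[C:6]C`, which bears C4 and C6.

I read the labels one at a time and commit to each. C7 carries a methyl group and is double-bonded to O1. C10 carries the dioxolane ring and is joined to C7. C2 sits between C10 and O5, with a double bond on each side. In partner B, a triple bond joins C4 and C6. C4 holds the hydrogen and C6 holds the methyl group.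

Now what has to change. Two bonds must form: O1-C4 and C2-C6. The product holds a six-membered ring. O1 becomes the ring oxygen. C2 becomes the ring carbon that keeps O5. C7-C10 gains double-bond character. O1-C7 and C10-C2 each drop to a single bond, and C4-C6 drops from a triple to a double bond. The dioxolane ring stays on C10. That is all the drawing gives me.

Next, the forecaster's reasoning. The forecaster pictured a four-atom unit running from O1 through C7 and C10 to C2. It reasoned that C2 should be strongly electrophilic. It thought that the methyl group should make C6 the more nucleophilic alkyne end, which is probably mistaken, since a methyl group usually makes the far carbon, here C4, the more nucleophilic one. The forecaster expected C2-C6 to be fairly advanced at the transition state. It judged O1 to be a weak nucleophile. It reasoned that C4 should carry charge poorly. It expected O1-C4 to stay long. The forecaster argued that a linear alkyne would have to distort, and that this should raise the barrier. It reasoned that the reactive ketene carbon should keep the step accessible. The forecaster guessed one figure for the barrier from the complex. The forecaster concluded that the transition state would be central.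

I turn to the computed path and take one item at a time. The path runs in one stage. The saddle point has a single imaginary frequency of 447i cm-1.

I begin with the carbon-carbon contact. The optimised structure has C2-C6 measuring 2.07 Å at the transition state. The forecast of 2.05 Å for C2-C6 was 0.02 Å too short, which counts as a hit.

Now the oxygen end. The calculation has O1-C4 measuring 2.16 Å. The forecast of 2.50 Å for O1-C4 was 0.34 Å too long.

The closed ring has O1-C4 measuring 1.35 Å at the product end of the path and C2-C6 measuring 1.48 Å.

What does the motion at the saddle look like? C2-C6 makes up 72% of the stretching of the two forming bonds in the imaginary mode, and O1-C4 makes up 28% of the stretching of the two forming bonds in the imaginary mode.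

I need a convention for the next question: bond orders are Wiberg bond orders in the IAO basis and charges are IAO charges, at B3LYP-D3(BJ)/def2-SVP. The old skeleton comes up now. Partner A has a bond order of 1.60 for O1-C7 at the transition state, a bond order of 1.21 for C7-C10 and a bond order of 1.39 for C10-C2. The ketene end shows a bond order of 1.93 for C2-O5, and the alkyne shows a bond order of 2.44 for C4-C6.

Now the new bonds. The bond order of C2-C6 at the transition state, 0.34, is larger than that of O1-C4, 0.21. C2-C6 has made 32% of its change in bond order at the transition state, and O1-C4 has made 19% of its change in bond order. On average the two forming bonds stand at 26% of their change in bond order. The blind forecast that the transition state would be central does not hold: this is an early transition state.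

Energies are next. Unless something else is named, an energy here is an electronic energy at ωB97M-V/def2-TZVP on geometries from B3LYP-D3(BJ)/def2-SVP in the gas phase, and a barrier is counted from the complex of the two partners.

I look at the orbitals of the two partners. Partner B brings the HOMO of partner B at -7.3 eV at B3LYP-D3(BJ)/def2-SVP, and partner A brings the LUMO of partner A at -1.4 eV at B3LYP-D3(BJ)/def2-SVP. The other pairing uses the HOMO of partner A at -6.9 eV at B3LYP-D3(BJ)/def2-SVP and the LUMO of partner B at 1.3 eV at B3LYP-D3(BJ)/def2-SVP. The gap from the HOMO of partner A to the LUMO of partner B at B3LYP-D3(BJ)/def2-SVP, 8.2 eV, is larger than the gap from the HOMO of partner B to the LUMO of partner A at B3LYP-D3(BJ)/def2-SVP, 5.9 eV.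

And the charge? Partner B has given up 0.16 e of charge at the transition state, and partner A has taken up 0.16 e of charge at the transition state.

Now the balance of the whole step. I write down a reaction energy in electronic energy between the minima at the two ends of the path at ωB97M-V/def2-TZVP//B3LYP-D3(BJ)/def2-SVP in the gas phase that comes to -49.7 kcal/mol.

How high is the climb? I begin with a 24.2 kcal/mol barrier in electronic energy above the complex of the two partners at B3LYP-D3(BJ)/def2-SVP in the gas phase.

The medium is worth a look before I go on. Going from the gas phase to the SMD (solvation model based on density) continuum model of toluene at B3LYP-D3(BJ)/def2-SVP, in electronic energy, raises the barrier, counted from the complex of the two partners, by 1.3 kcal/mol. Going from the gas phase to a conductor-like polarizable continuum model of acetonitrile at B3LYP-D3(BJ)/def2-SVP, in electronic energy, raises the barrier, counted from the complex of the two partners, by 1.9 kcal/mol. Going from the gas phase to the SMD (solvation model based on density) continuum model of acetonitrile at B3LYP-D3(BJ)/def2-SVP, in electronic energy, raises the barrier, counted from the complex of the two partners, by 2.3 kcal/mol.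

Now the other methods, one at a time. Next comes a 23.1 kcal/mol barrier in electronic energy above the complex of the two partners at PBE0-D3(BJ)/def2-SVP//B3LYP-D3(BJ)/def2-SVP in the gas phase. I add a 27.6 kcal/mol barrier in electronic energy above the complex of the two partners at M06-2X/6-31G(d)//B3LYP-D3(BJ)/def2-SVP in the gas phase. Then comes a 30.9 kcal/mol barrier in electronic energy above the complex of the two partners at M06-2X/def2-TZVP//B3LYP-D3(BJ)/def2-SVP in the gas phase.

The figure I carry is a 30.4 kcal/mol barrier in electronic energy above the complex of the two partners at ωB97M-V/def2-TZVP//B3LYP-D3(BJ)/def2-SVP in the gas phase. The blind forecast of 26.0 kcal/mol for the barrier in electronic energy above the complex of the two partners at ωB97M-V/def2-TZVP//B3LYP-D3(BJ)/def2-SVP in the gas phase was 4.4 kcal/mol too low.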